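`C=[C:8]([C-:7]=[NH2+:4])[CH2:2]O`

The forecaster thought first of a carbene: it pictured C7 as a carbon carrying a lone pair, and it held that donation from N4 props that carbon up. Let us put the drawn structures beside that. The reactant is `C=[C:8]([C-:7]=[NH2+:4])[CH2:2]O`, with C8 bonded to a terminal methylene group, to C7 and to C2, and C2 is the carbon of a hydroxymethyl group. The product is `C=[C:8]=[C:7]([NH2:4])[CH2:2]O`. Between the two drawings C2-C8 breaks and C2-C7 forms, so the hydroxymethyl group sits on the neighbouring carbon in the product, and the three reacting carbons C2, C7 and C8 form a ring of three atoms at the saddle point.

Now the forecaster's argument, kept short. The forecaster reasoned that a shift of this kind would be easy in a plain alkyl carbene, but that here the support from the amino group should be partly given up as C7 takes on its fourth bond. It judged that the migrating carbon with its hydroxyl group would neither speed the shift nor hold it back. The forecaster assumed that the driving force would be small, so it expected a central transition state with C2 bridging C7 and C8. It expected both bonds to C2 to be stretched there, and it guessed that C2-C7 would be the slightly shorter one.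

We turn to the geometry of the saddle point. The calculation gives C2-C7 at 2.00 Å and C2-C8 at 1.98 Å at the transition state. For the electronic picture we need a convention: by bond order is meant the Wiberg bond order in the IAO basis, by charge the IAO charge, at B3LYP-D3(BJ)/def2-SVP on the data set's geometries. With that in hand, the calculation gives a C2-C7 bond order of 0.39 at the transition state and a C2-C8 bond order of 0.43. The two bonds that stay in place show a C7-N4 bond order of 1.29 and a C7-C8 bond order of 1.65. On how far the shifting bonds have come: on average the two forming and breaking bonds stand at 48% of their change in bond order.

Next we ask how high the saddle point stands, and here too a convention comes in: what follows is electronic energy at B3LYP-D3/TZVP in the gas phase wherever nothing else is named, with each barrier counted from the reactant as the data set optimised it on its own. The energies are the RGD1 data set's own, at B3LYP-D3/TZVP; the set assigned the saddle point to this reaction with a trained classifier and reports no path followed from it at a DFT level; bond orders and charges are ours, at B3LYP-D3(BJ)/def2-SVP on the data set's geometries. For the forward step the calculation gives a 40.7 kcal/mol barrier in electronic energy at B3LYP-D3/TZVP in the gas phase (above the reactant as the data set optimised it on its own). For the balance of the two sides it gives a reaction energy of -18.2 kcal/mol in electronic energy at B3LYP-D3/TZVP in the gas phase (between the molecules of the two sides, each as the data set optimised it on its own). At this level the calculation gives a larger driving force than the small one the forecaster assumed. For the way back it gives a reverse barrier of 58.9 kcal/mol in electronic energy at B3LYP-D3/TZVP in the gas phase (above the product as the data set optimised it on its own).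

Now we go through the guesses one by one. On the height: the blind forecast of 28.0 kcal/mol for the barrier in electronic energy at B3LYP-D3/TZVP in the gas phase (above the reactant as the data set optimised it on its own) came out 12.7 kcal/mol too low. On the forming bond: the blind forecast of 1.90 Å for C2-C7 at the transition state came out 0.10 Å too short, which counts as a hit. On the breaking bond: the forecast of 2.00 Å for C2-C8 came out 0.02 Å too long, which counts as a hit. On the place of the saddle point between the two sides: the blind forecast that the transition state would be central holds: the saddle point is central.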